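What do the structures show at the reacting atoms? The step is drawn as `C[c:11]1[n:9][n:8][cH:10][n:3][n:5]1.CC(=O)N(C)[C:7](C)=[CH2:6]>>CC(=O)N(C)[C@:7]1(C)[C@@:11]2(C)[N:9]=[N:8][C@H:10]([N:3]=[N:5]2)[CH2:6]1`. As drawn, from left to right, this step is a Diels-Alder reaction of an azine with an alkene. C11 of the azine bears a methyl group and C10 a hydrogen. C7 of the alkene bears a methyl group and an amide nitrogen, and C6 is a methylene end with two hydrogens.

What are the molecules on the two sides? The azine, `C[c:11]1[n:9][n:8][cH:10][n:3][n:5]1`, is a six-membered ring of four nitrogen atoms and two carbon atoms, and the nitrogens stand as two adjacent pairs, N9 with N8 and N3 with N5. The alkene, `[CH2:6]=[C:7](C)N(C)C(C)=O`, has its amide nitrogen substituted by a methyl group and an acetyl group besides C7. The product, `CC(=O)N(C)[C@@]1(C)C[C@H]2N=N[C@]1(C)N=N2`, is a single bicyclic molecule that holds all the atoms of both reactants.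

Which bonds are new, and which are gone? C11-C7 forms and C10-C6 forms, and these two new bonds join the molecules. No bond breaks. C7-C6 drops to a single bond. C11-N5, C11-N9, N3-C10 and N8-C10 each drop to a single bond, while N5-N3 and N9-N8 each rise to a double bond.

What does the new skeleton look like? C11 and C10 are now bridgeheads, joined by three bridges of two atoms each: N9 and N8, N5 and N3, C7 and C6. Any two of these bridges make up a six-membered ring with the bridgeheads.

The geometries come from B3LYP-D3(BJ)/def2-SVP and stay the same at both levels; the comparison is of electronic energies in the gas phase; by reaction energy is meant the difference between the separate, relaxed molecules of the two sides. This step's reaction energy is -13.9 kcal/mol at M06-2X/def2-TZVP and -16.8 kcal/mol at ωB97M-V/def2-TZVP: the reaction energy shifts by -2.9 kcal/mol. Among the 586 steps counted for this class, the median shift is -3.1 kcal/mol, with eight of ten between -3.7 kcal/mol and -2.6 kcal/mol; among those counted, this step lies inside that span. For a further step in this class, the estimate of the reaction energy at ωB97M-V/def2-TZVP is the value at M06-2X/def2-TZVP less 3.1 kcal/mol; the margin is 0.6 kcal/mol, as far as that span reaches from the median; that margin is on the change of level alone. Worked on this step, -13.9 kcal/mol less 3.1 kcal/mol makes -17.0 kcal/mol, against -16.8 kcal/mol at ωB97M-V/def2-TZVP; 0.2 kcal/mol apart, inside the margin.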